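Let us start with what the forecaster could see and what not. It saw the two drawn molecules, the product, the bonds that change, and the level and medium; it saw no computed number. We put the same drawing on the board: `N#C[C:1]([CH:4]=[CH2:3])=[CH2:2].C/[CH:9]=[CH:5]/C#N>>C[C@H:9]1[CH2:3][CH:4]=[C:1](C#N)[CH2:2][C@@H:5]1C#N`. For the names we use from here on, partner A is `[CH2:3]=[CH:4][C:1](=[CH2:2])C#N`, which bears C1, C2, C3 and C4, and partner B is `C/[CH:9]=[CH:5]/C#N`, which bears C5 and C9. In partner A the cyano group stands on C1, an inner carbon of the four-carbon chain, and C2 and C3 are the two methylene ends. In partner B the cyano group stands on C5 and the methyl group on C9. Two bonds form, C3-C9 and C2-C5, so a six-membered carbon ring closes in the product. Within the chain, C3-C4 drops to a single bond, C1-C2 drops to a single bond, and C4-C1 rises to a double bond. In partner B, C9-C5 drops to a single bond.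

Now the forecast itself. The forecaster reasoned that both molecules are made electron-poor by their cyano groups, and that such a pair would lack the match of a giving and a taking partner that speeds a ring closure of this kind. It expected the methyl group on C9 to get in the way and to donate somewhat, which should push the barrier up again. On the bond lengths, the forecaster argued that the cyano group on C5 would polarise partner B, so that C9 should carry the greater weight in the accepting orbital and bond sooner. The forecaster thought that C2 and C5 would be the two most depleted positions, each sitting next to a cyano-bearing carbon or bearing the group itself (a mistake for C5, since in partner B the cyano group makes C9 the more depleted alkene carbon), so that their bond should trail. It therefore expected C3-C9 to be the shorter and C2-C5 the longer of the two at the saddle point. With one joint closure of unequal bonds and a barrier of the size it had in mind, the forecaster judged that the transition state would sit midway between the two sides.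

We go to the geometry. The reacting atoms form a ring of six atoms at the endo saddle point, and the path runs in one stage. The optimised structure has C3-C9 at 2.25 Å at the transition state. The forecast of 2.15 Å for C3-C9 was 0.10 Å too short, which counts as a hit. The other contact is found with C2-C5 at 2.29 Å. For this second distance, the forecast of 2.40 Å for C2-C5 was 0.11 Å too long, which counts as a hit. Side by side, C3-C9 at the transition state, 2.25 Å, is shorter than C2-C5, 2.29 Å.

Next we ask what the climb costs, and for that we fix our convention: the level is ωB97M-V/def2-TZVP//B3LYP-D3(BJ)/def2-SVP in the gas phase and the energies are given in electronic energy, unless something else is named; a barrier is counted from the separated molecules. Splitting the climb at the geometry level, we find that the electronic distortion energy of partner A at B3LYP-D3(BJ)/def2-SVP in the gas phase, 19.0 kcal/mol, is larger than that of partner B, 10.9 kcal/mol. Against that cost stands an electronic interaction energy of -13.6 kcal/mol between the two distorted partners at the transition state at B3LYP-D3(BJ)/def2-SVP in the gas phase. At that same level the calculation gives a 16.4 kcal/mol barrier in electronic energy above the separated molecules at B3LYP-D3(BJ)/def2-SVP in the gas phase. With the refined energies we arrive at a 22.8 kcal/mol barrier in electronic energy above the separated molecules at ωB97M-V/def2-TZVP//B3LYP-D3(BJ)/def2-SVP in the gas phase. The blind forecast of 24.5 kcal/mol for the barrier in electronic energy above the separated molecules at ωB97M-V/def2-TZVP//B3LYP-D3(BJ)/def2-SVP in the gas phase was 1.7 kcal/mol too high, which counts as a hit. The ring closure as a whole has a reaction energy in electronic energy between the separate, relaxed molecules of the two sides at ωB97M-V/def2-TZVP//B3LYP-D3(BJ)/def2-SVP in the gas phase that comes to -46.5 kcal/mol.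

What remains is how far the bonds have come at the saddle point. One definition before we read anything: by bond order is meant the Wiberg bond order in the IAO basis, by charge the IAO charge, at B3LYP-D3(BJ)/def2-SVP. For the two new bonds, the bond order of C3-C9 at the transition state, 0.35, and that of C2-C5, 0.33, are about the same. Within the carbon chain of partner A we read a bond order of 1.54 for C3-C4 at the transition state, a bond order of 1.46 for C1-C2 and a bond order of 1.29 for C4-C1. Partner B shows a bond order of 1.45 for C9-C5. Expressed as progress, on average the two forming bonds stand at 34% of their change in bond order. As to where the saddle point lies along the path, the blind forecast that the transition state would be central does not hold: the transition state is early.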